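Look first at what sits on the triple bond. Here is the methoxymethyl case as drawn: `[CH2:6]=[N+:7]=[N-:9].COC[C:5]#[C:8]C>>COC[C:5]1=[C:8](C)[N:9]=[N:7][CH2:6]1`. C8 carries a methyl group and C5 carries the group that varies. The other partner, `[CH2:6]=[N+:7]=[N-:9]`, is common to all four members, with its methylene carbon C6 and its terminal nitrogen N9. What happens to these atoms? Two bonds form, C6-C5 and N9-C8, and the reacting atoms make a ring of five atoms at the transition state.

What differs from member to member? Just the group on C5. In `C[C:8]#[C:5]COC`, the methoxymethyl member, one methylene carbon stands between C5 and the oxygen. In `C[C:8]#[C:5]OC`, the methoxy member, the oxygen is bonded directly to C5. In `C[C:8]#[C:5]c1ccccc1`, the phenyl member, a ring carbon is bonded to C5, and `CC#CCC`, the ethyl member, has a two-carbon chain there. You can sort them at once: two members bring oxygen, and two bring carbon and hydrogen alone.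

What would you guess from the drawings? The forecaster reasoned that diazomethane reacts through its high-lying filled orbital. It argued that an alkyne with a low-lying empty orbital should react more easily. The phenyl member should have the lowest barrier, since its ring would conjugate with the triple bond and lower that empty orbital. The methoxymethyl member should come next, since its oxygen would withdraw inductively through one carbon. The ethyl member should sit just above that as the plain alkyl reference. The methoxy member should have the highest barrier, since oxygen on C5 would donate strongly into the triple bond. The forecaster mistakenly thought that this donation would also enrich C5, the carbon that C6 would have to attack, whereas such donation enriches the far carbon, C8.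

A word on the numbers before they arrive: unless something else is named, an energy here is an electronic energy at ωB97M-V/def2-TZVP on geometries from B3LYP-D3(BJ)/def2-SVP in the gas phase and a barrier is counted from the separated molecules. Now the barriers. The blind forecast that the barriers would rise in the order the phenyl member, the methoxymethyl member, the ethyl member and the methoxy member does not hold: in rising order of the barrier in electronic energy above the separated molecules at ωB97M-V/def2-TZVP//B3LYP-D3(BJ)/def2-SVP in the gas phase: the methoxy member, 16.3 kcal/mol, and the methoxymethyl member, 16.4 kcal/mol, about the same; the phenyl member, 19.1 kcal/mol, and the ethyl member, 19.5 kcal/mol, about the same. Across the four you have a range of 3.2 kcal/mol between the lowest and the highest value of the barrier in electronic energy above the separated molecules at ωB97M-V/def2-TZVP//B3LYP-D3(BJ)/def2-SVP in the gas phase in the series.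

How close are the carbons of the new bond at the saddle point? In rising order of the length of C6-C5 at the transition state: the methoxy member, 2.18 Å; the ethyl member, 2.24 Å, and the methoxymethyl member, 2.24 Å, and the phenyl member, 2.25 Å, about the same.

For what comes next, by bond order is meant the Wiberg bond order in the IAO basis, by charge the IAO charge, at B3LYP-D3(BJ)/def2-SVP. How far have the two new bonds come? The transition state is early in all four members. C6-C5 stands at 29% of its change in bond order at the transition state of the methoxymethyl member, and N9-C8 stands at 22% of its change in bond order. With oxygen bonded directly to C5, C6-C5 stands at 30% of its change in bond order at the transition state of the methoxy member, and N9-C8 stands at 18% of its change in bond order.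

What about the charge on C5? In rising order of the charge on C5 at the transition state: the methoxymethyl member, -0.12 e; the phenyl member, -0.09 e, and the ethyl member, -0.08 e, about the same; the methoxy member, 0.09 e. Among the four members, in two of the four pairs that differ in both, the lower barrier in electronic energy above the separated molecules at ωB97M-V/def2-TZVP//B3LYP-D3(BJ)/def2-SVP in the gas phase goes with the more negative charge on C5 at the transition state, in the other two with the more positive: the two do not go one way together.

Now the energy of the whole step, one value for each member. In rising order of the reaction energy in electronic energy between the separate, relaxed molecules of the two sides at ωB97M-V/def2-TZVP//B3LYP-D3(BJ)/def2-SVP in the gas phase: the methoxy member, -63.8 kcal/mol; the methoxymethyl member, -57.3 kcal/mol; the ethyl member, -55.7 kcal/mol, and the phenyl member, -55.6 kcal/mol, about the same. Does the reaction energy go along with the barrier here?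

Among the four members, in every pair that differs in both, the lower barrier in electronic energy above the separated molecules at ωB97M-V/def2-TZVP//B3LYP-D3(BJ)/def2-SVP in the gas phase goes with the lower reaction energy between the separate, relaxed molecules of the two sides.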